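Student: What happens along this step, `[CH2:1]=[O+:7][O-:4].CCC[NH:5]C>>CCC[N:5](C)[CH2:1][O:7][OH:4]`?

Tutor: How far has each bond moved by the time the system reaches the saddle point? Start with the drawing. The step drawn here, read from left to right, is an addition of an N-H bond across a carbonyl oxide. Partner A is `[CH2:1]=[O+:7][O-:4]`, which bears C1, O4 and O7, and partner B is `CCC[NH:5]C`, which bears N5 and H5. In partner A, C1 is a methylene end, double-bonded to O7; O7 carries the positive formal charge and the terminal O4 the negative one. In partner B, N5 bears a propyl group, a methyl group and H5. Two bonds form, C1-N5 and O4-H5, and one breaks, N5-H5, while C1-O7 drops to a single bond. H5 has to pass from N5 to O4, and N5 has to attach to C1. Do these changes run in one motion? Which of them carries the passage over the saddle point? Has charge passed between the partners there?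

Take the geometry. The optimised saddle point has a single imaginary frequency of 148i cm-1 and lengths of 3.00 Å for C1-N5 and 2.04 Å for O4-H5 and 1.02 Å for N5-H5 at the transition state. The path opens with N5-H5 at 1.02 Å at the reactant end of the path. It finishes with C1-N5 at 1.45 Å at the product end of the path and O4-H5 at 0.98 Å.

And the bond orders? The charges are IAO charges and the bond orders are of Wiberg's kind, in the IAO basis, at B3LYP-D3(BJ)/def2-SVP. The bond order of C1-N5 at the transition state, 0.04, and that of O4-H5, 0.05, are about the same. At the transition state, C1-N5, O4-H5 and N5-H5 are about equally far along, and the three forming and breaking bonds have made 1% of their change in bond order on average at the transition state. This is an early transition state.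

As for the charge, the partners carry a net charge of 0.00 e on partner A at the transition state and a net charge of 0.00 e on partner B at the transition state. In the motion across the saddle, of the stretching of the three forming and breaking bonds in the imaginary mode, C1-N5 makes up 83%, and of the stretching of the three forming and breaking bonds in the imaginary mode, O4-H5 makes up 17%.

How high is the climb, and where does the step end? The level is ωB97M-V/def2-TZVP//B3LYP-D3(BJ)/def2-SVP in the gas phase, the energies are given in electronic energy with zero-point energy and a barrier is counted from the complex of the two partners, unless something else is named. The calculation gives a barrier of 0.1 kcal/mol above the complex of the two partners, in electronic energy with zero-point energy at ωB97M-V/def2-TZVP//B3LYP-D3(BJ)/def2-SVP in the gas phase. The step ends with a reaction energy of -47.3 kcal/mol between the minima at the two ends of the path, in electronic energy with zero-point energy at ωB97M-V/def2-TZVP//B3LYP-D3(BJ)/def2-SVP in the gas phase.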